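The chloro member is drawn as `O=[C:4]=[CH:9]Cl.O=[N+]([O-])c1cccc([CH:2]=[O:8])c1>>O=[N+]([O-])c1cccc([C@@H:2]2[C@H:9](Cl)[C:4](=O)[O:8]2)c1`, and the bromo member as `O=[C:4]=[CH:9]Br.O=[N+]([O-])c1cccc([CH:2]=[O:8])c1>>O=[N+]([O-])c1cccc([C@@H:2]2[C@H:9](Br)[C:4](=O)[O:8]2)c1`.

The pair shown is made of two reactions of a single class: each time, from left to right as drawn, a [2+2] cycloaddition of a ketene with a carbonyl compound to a beta-lactone.

In the chloro member and the bromo member alike, the left-hand side holds two molecules and the right-hand side one. The aldehyde on the left is identical in the two reactions: a benzene ring carrying a nitro group and, meta to it, a formyl group whose carbon is C2 and whose oxygen is O8. The other molecule on the left is a halogenated ketene, in which C4 bears the terminal oxygen and is double-bonded to C9, while C9 bears a hydrogen and the halogen. The right-hand side is a beta-lactone with a four-membered ring. Its ring atoms are C2, C9, C4 and O8, and C2 and C9 are drawn as stereocentres. In both reactions C9-C2 forms and C4-O8 forms. C9-C4 drops to a single bond, and C2-O8 drops to a single bond, so no pair of bonded atoms is parted. The one group changed from one member to the other is the halogen: chlorine in the chloro member, bromine in the bromo member. On the left-hand side it sits on C9, an atom of the ketene's carbon-carbon double bond. On the right-hand side it sits on the ring carbon C9, bonded to C2 and C4, and so in each case stands directly on an atom whose bonds change.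

The same structures, those optimised at B3LYP-D3(BJ)/def2-SVP, are used at both levels; the reaction energies compared are electronic ones, for the gas phase; for both members the reaction energy is taken between the separate, relaxed molecules of the two sides, right-hand side less left-hand side; which member has the lower, that is the more negative, reaction energy is said only for differences above 1.0 kcal/mol.

For the reaction energy at B3LYP-D3(BJ)/def2-SVP the calculation returns -33.4 kcal/mol for the chloro member and -31.7 kcal/mol for the bromo member: the chloro member is lower in reaction energy by 1.7 kcal/mol.

Taken at ωB97M-V/def2-TZVP, the reaction energy is -34.7 kcal/mol in the chloro member's case and -33.2 kcal/mol in the bromo member's; the chloro member's reaction energy is the lower of the two, by 1.5 kcal/mol.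

Subtracting the chloro member's reaction energy from the bromo member's gives the energy of a formal exchange: the bromo member's reaction forwards, the chloro member's backwards.

Putting ωB97M-V/def2-TZVP in place of B3LYP-D3(BJ)/def2-SVP shifts the chloro member's reaction energy by -1.3 kcal/mol and the bromo member's by -1.5 kcal/mol; with its sign, the difference is +1.7 kcal/mol before and +1.5 kcal/mol after the change, 0.2 kcal/mol apart.

In this class, where 461 pairs of 357 reactions are counted, signs aside, the median is 0.8 kcal/mol for a reaction energy's shift and 0.4 kcal/mol for a difference's change, and 0.9 kcal/mol bounds the change in eight pairs out of ten; ranking is possible at B3LYP-D3(BJ)/def2-SVP for 393 pairs: at ωB97M-V/def2-TZVP the ranking comes out the same in 382, opposite in none, too close to call in 11; the pairs counted for the class include this pair.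

On a further pair from this class, estimate the difference at ωB97M-V/def2-TZVP by the one at B3LYP-D3(BJ)/def2-SVP; eight times out of ten the two lie within 0.9 kcal/mol; of the 393 ranked pairs the ranking survives in 382; for a single reaction energy the median shift is 0.8 kcal/mol: at least twice a difference's 0.4 kcal/mol; the accuracy of either level is not what these counts test.

This pair: a change of 0.2 kcal/mol in the difference, within the 0.9 kcal/mol that covers eight pairs in ten; the ranking is the same both times: the chloro member lies lower at B3LYP-D3(BJ)/def2-SVP and at ωB97M-V/def2-TZVP.

How often such an estimate holds was counted on some computed cases of the class; for further cases it may hold less often.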